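Bonds to make, straight from `[CH2:9]=[S+:1][O-:6].CO/[CH:3]=[CH:4]/C=O>>CO[C@@H:3]1[CH2:9][S:1][O:6][C@H:4]1C=O`: C9-C3 and O6-C4. As drawn, from left to right, this step is a 1,3-dipolar cycloaddition of a sulfine (a thiocarbonyl oxide) to an alkene. Of the bonds already there, C9-S1 drops to a single bond and C3-C4 drops to a single bond. Now the partners. The sulfine `[CH2:9]=[S+:1][O-:6]` has C9 as its methylene end, carrying two hydrogens and double-bonded to the cationic S1, and O6 is the anionic oxygen on S1. The alkene `CO/[CH:3]=[CH:4]/C=O` has a methoxy group on C3 and a formyl group on C4, drawn trans across C3-C4, with one hydrogen on each of these carbons. The product `CO[C@@H:3]1[CH2:9][S:1][O:6][C@H:4]1C=O` is a five-membered ring running C3, C9, S1, O6, C4, uncharged at S1 and O6, with C3 and C4 drawn as stereocentres. The barriers told here are electronic energies, all at B3LYP-D3(BJ)/def2-SVP; a barrier is counted from the separated molecules; the structures are the gas-phase ones throughout, and a solvent model is laid on them in single-point calculations. This step's barrier stands at 11.4 kcal/mol in the gas phase and at 15.2 kcal/mol in a conductor-like polarizable continuum model of acetonitrile, a shift of +3.8 kcal/mol with the change of medium. With 492 steps of this class counted, a median shift of +2.5 kcal/mol is found, and a span of +1.2 kcal/mol to +3.6 kcal/mol for eight of ten; this step belongs to those counted and lies above that span. If a further step of this class is in question, add 2.5 kcal/mol to its barrier in the gas phase to estimate the one in the conductor-like model of acetonitrile; the margin that goes with the estimate is 1.3 kcal/mol, the farthest that the span runs from its median; the margin tells how well the one medium's barrier can stand in for the other's, nothing on the continuum model's accuracy; more than half of the median shift is margin here (1.3 kcal/mol of 2.5 kcal/mol): the direction carries to a further step, the size much less so. This step's barrier by the rule is 11.4 kcal/mol plus 2.5 kcal/mol, which is 13.9 kcal/mol; computed in the conductor-like model of acetonitrile, the barrier is 15.2 kcal/mol; the two lie 1.3 kcal/mol apart, inside the margin; without the 2.5 kcal/mol of the rule the gap is 3.8 kcal/mol; a step past the span's end nearer the median may still be inside the margin, which goes by the longer side. Oxidised sulfur needs a larger basis than def2-SVP. On the same geometries the more reliable ωB97M-V/def2-TZVP gives this step a gas-phase barrier of 24.2 kcal/mol.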